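One starting structure, `CC/[CH:8]=[CH:5]/[CH2:4][O:6][CH:9]=[CH2:7]`, stands at a fork, and the two paths away from it carry the names chair and boat. Read along the reacting atoms, the molecule is a chain: C8, C5, C4, O6, C9, C7. C8 carries the ethyl group, C4 is the methylene carbon on the oxygen, and C7 is the methylene end of the vinyl group. C7 and C8 stand at the two ends of that chain.

Which bonds change on each path? The list is the same for both. C7-C8 forms and O6-C4 breaks. C9-O6 rises to a double bond, C4-C5 rises to a double bond, and C7-C9 and C5-C8 each drop to a single bond. The chair path is written `CC/[CH:8]=[CH:5]/[CH2:4][O:6][CH:9]=[CH2:7]>>CC[C@@H:8]([CH2:7][CH:9]=[O:6])[CH:5]=[CH2:4]`, and the boat path `CC/[CH:8]=[CH:5]/[CH2:4][O:6][CH:9]=[CH2:7]>>CC[C@H:8]([CH2:7][CH:9]=[O:6])[CH:5]=[CH2:4]`.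

In what, then, do the paths differ? At the transition state the reacting atoms form a ring of six atoms, a chair on one path and a boat on the other. As drawn, the chair path leads to `[CH2:4]=[CH:5][C@@H:8](CC)[CH2:7][CH:9]=[O:6]` and the boat path to `[CH2:4]=[CH:5][C@H:8](CC)[CH2:7][CH:9]=[O:6]`, two structures with the same connections and opposite configuration at C8. These are mirror images, and each path gives both equally, since the starting structure is achiral. This leaves three questions open. What do the changing bonds look like at each transition state? How high is each barrier? And in what do the two transition states differ?

Take the chair path. The bond orders are of Wiberg's kind, in the IAO basis, at B3LYP-D3(BJ)/def2-SVP. The optimised chair structure shows lengths of 2.35 Å for C7-C8 and 1.94 Å for O6-C4 at the chair transition state. On average the two forming and breaking bonds stand at 43% of their change in bond order. Which of the two bonds has come further? O6-C4 is further along than C7-C8 at the chair transition state. This saddle point has a synchronicity of 0.72 at the chair transition state.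

The boat path goes through the same list of bonds. Its optimised structure shows lengths of 2.43 Å for C7-C8 and 2.00 Å for O6-C4 at the boat transition state. On average the two forming and breaking bonds stand at 45% of their change in bond order. Which bond has come further here? At the boat transition state, O6-C4 is further along than C7-C8. This saddle point has a synchronicity of 0.65 at the boat transition state. And where do the two saddle points stand on their paths? The transition state is central in both paths.

Energies come in now, and one convention holds for them: the level is ωB97M-V/def2-TZVP//B3LYP-D3(BJ)/def2-SVP in the gas phase and the energies are given in electronic energy, unless something else is named; a barrier is counted from the reactant at its lowest located minimum. Both paths end in structures with the same connections, and the first number to look at belongs to the two sides of the reaction. In the calculation, the reaction energy in electronic energy between the separate, relaxed molecules of the two sides at ωB97M-V/def2-TZVP//B3LYP-D3(BJ)/def2-SVP in the gas phase on the boat path, -16.4 kcal/mol, and that on the chair path, -16.4 kcal/mol, are about the same.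

How high are the barriers? As computed, going from the boat path to the chair path lowers the barrier in electronic energy above the reactant at its lowest located minimum at ωB97M-V/def2-TZVP//B3LYP-D3(BJ)/def2-SVP in the gas phase by 4.6 kcal/mol, from 37.6 kcal/mol to 33.0 kcal/mol. The chair path is favoured over the boat path, of the paths computed. A second pair of barriers comes with the geometries: the barrier in electronic energy above the reactant at its lowest located minimum at B3LYP-D3(BJ)/def2-SVP in the gas phase on the boat path, 31.8 kcal/mol, is higher than that on the chair path, 28.3 kcal/mol.

In what do the two transition states differ? Begin with the mean progress of the bonds. The mean share of their change in bond order that the two forming and breaking bonds have made at the boat transition state, 45%, and that at the chair transition state, 43%, are about the same. How evenly do the two bonds move on each path? The synchronicity at the boat transition state, 0.65, is smaller than that at the chair transition state, 0.72. The new bond comes next: C7-C8 at the boat transition state, 2.43 Å, is longer than that bond at the chair transition state, 2.35 Å. The bond that breaks is the last to compare: O6-C4 at the boat transition state, 2.00 Å, is longer than that bond at the chair transition state, 1.94 Å. And does the O6-C4 distance at the transition state go along with the barrier?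

In this pair the lower barrier in electronic energy above the reactant at its lowest located minimum at ωB97M-V/def2-TZVP//B3LYP-D3(BJ)/def2-SVP in the gas phase goes with the shorter O6-C4 distance at the transition state.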